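`COC[n:6]1[n:7][c:3](C)[o:5][c:4]1=O`

On the board we have a five-membered ring. A methoxymethyl group sits on N6, a methyl group on C3 and a carbonyl oxygen on C4. O5 stands between C3 and C4, and N7 stands between C3 and N6. So N6 and O5 are both bonded to the carbonyl carbon C4. Let us write out the whole step: `COC[n:6]1[n:7][c:3](C)[o:5][c:4]1=O>>COC[N-:6][N+:7]#[C:3]C.O=[C:4]=[O:5]`. As drawn, from left to right, this step is a loss of carbon dioxide from a 1,3,4-oxadiazol-2(3H)-one to a nitrile imine. C3-O5 and N6-C4 break in this step. C4 and O5 leave with the carbonyl oxygen, while the methyl and methoxymethyl groups stay at the two ends of one open chain. In that chain, N6 carries a formal negative charge and N7 a formal positive one, with a triple bond drawn between N7 and C3.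

The forecaster reasoned that the lone pair on N6 would be shared into the carbonyl at C4 and that N6-C4 would therefore be stiff. It reasoned that stretching C3-O5 would let O5 share its charge with the carbonyl oxygen on C4. The forecaster concluded that C3-O5 should lengthen first and that N6-C4 should follow. The forecaster reasoned that the products would lie well above the reactant in electronic energy. The transition state should therefore resemble the products, with both bonds stretched and the nitrile imine largely formed. The forecaster expected one transition state and a single continuous stage without an intermediate. The forecaster reasoned that the loss of ring conjugation and the stiffness of the amide-like bond would both add to the barrier.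

Now we walk the path from the reactant end. Barriers are counted from the minimum at the reactant end of the path; unless something else is named they are given in electronic energy, in the gas phase, at B3LYP-D3(BJ)/def2-SVP. Charges are IAO charges and bond orders are Wiberg bond orders in the IAO basis. Let us keep our eyes on C3-O5 and N6-C4. At 3% of the stretch of the path in which the bonds change the electronic energy at B3LYP-D3(BJ)/def2-SVP in the gas phase is 11.8 kcal/mol above the minimum at the reactant end of the path, with C3-O5 at 1.53 Å (bond order 0.93), N6-C4 at 1.39 Å (1.09).

Where does the transition state lie? The transition state comes at 53% of the stretch of the path in which the bonds change. The blind forecast that the transition state would be late holds: the two breaking bonds have made 68% of their change in bond order at the transition state, on average: by that measure (under 40% early, over 60% late) it is late; where it lies on the way, in per cent of the stretch, is another measure.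

Do C3-O5 and N6-C4 change together or one after the other? The blind forecast that C3-O5 would change before N6-C4 along the path holds: along the path N6-C4 lags behind C3-O5. In numbers, C3-O5 reaches half of its change at 27% of the stretch of the path in which the bonds change, and N6-C4 reaches half of its change at 56% of that stretch.

How high is the top of the climb? We get a 57.4 kcal/mol barrier in electronic energy above the minimum at the reactant end of the path at ωB97M-V/def2-TZVP//B3LYP-D3(BJ)/def2-SVP in the gas phase. Beside it we set a 52.7 kcal/mol barrier in electronic energy above the minimum at the reactant end of the path at B3LYP-D3(BJ)/def2-SVP in the gas phase. The blind forecast of 38.0 kcal/mol for the barrier in electronic energy above the minimum at the reactant end of the path at B3LYP-D3(BJ)/def2-SVP in the gas phase lies 14.7 kcal/mol under the calculated value. For the shape of the path, the blind forecast that the path would run in one stage holds: the path has a single stage.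

Then we return to C3-O5 and N6-C4. At 74% of the stretch of the path in which the bonds change the electronic energy at B3LYP-D3(BJ)/def2-SVP in the gas phase is 50.7 kcal/mol above the minimum at the reactant end of the path, with C3-O5 at 2.74 Å (bond order 0.03), N6-C4 at 1.91 Å (0.36). At 74% of that stretch the path is not yet at its end: the energy there lies 8.7 kcal/mol above the minimum at the product end of the path. The calculation gives a reaction energy in electronic energy between the minima at the two ends of the path at B3LYP-D3(BJ)/def2-SVP in the gas phase that comes to 42.0 kcal/mol.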